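`O=C(C(F)(F)F)[C:2]1=[CH:3][CH2:6][CH2:5]1>>O=C(C(F)(F)F)[C:2]([CH:3]=[CH2:6])=[CH2:5]`

`Brc1ccc([C:2]2=[CH:3][CH2:6][CH2:5]2)cc1>>Brc1ccc([C:2]([CH:3]=[CH2:6])=[CH2:5])cc1`

Each of the two reactions drawn here, read from left to right, is an electrocyclic ring opening of a cyclobutene.

Same in both: the reactant is a cyclobutene, a four-membered carbon ring with one double bond. Labels are shared by the two members too. The ring runs C2, C3, C6, C5, with C2-C3 the drawn double bond and C6 and C5 the two ring methylene carbons. C6-C5 breaks, and no new bond forms between atoms that were unbonded. C3-C6 rises to a double bond, C2-C5 rises to a double bond, and C3-C2 drops to a single bond.

The one change is the group on C2. In the trifluoroacetyl member, C2 carries a ketone carbonyl carbon, and that carbon bears the trifluoromethyl group. In the 4-bromophenyl member, C2 carries a benzene ring through one ring carbon, with bromine at the para position. Either way the group sits on C2, which is directly bonded to C5, one end of the breaking bond. C2 itself neither gains nor loses a bond as a connection, and the group's own bonds stay as drawn. The products are open-chain dienes, with double bonds C5-C2 and C3-C6 joined through C3-C2, and each keeps its member's group on C2.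

Two barriers that lie 1.0 kcal/mol or less apart count as too close to call; both members' barriers are counted from the reactant at its lowest located minimum; the geometries come from B3LYP-D3(BJ)/def2-SVP for both kinds of energy, the harmonic frequencies from the same level; the level B3LYP-D3(BJ)/def2-SVP and the gas phase apply to every barrier here; the zero-point-corrected energy is the electronic energy plus the zero-point energy of the harmonic vibrations.

For the trifluoroacetyl member the barrier in electronic energy is 34.1 kcal/mol, for the 4-bromophenyl member it is 35.5 kcal/mol: the two lie 1.4 kcal/mol apart, and the trifluoroacetyl member has the lower barrier.

The trifluoroacetyl member's barrier stands at 32.4 kcal/mol and the 4-bromophenyl member's at 33.7 kcal/mol in the zero-point-corrected energy; the gap is 1.3 kcal/mol, and the lower barrier is the trifluoroacetyl member's.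

With the change of the kind of energy the trifluoroacetyl member's barrier moves by -1.7 kcal/mol and the 4-bromophenyl member's by -1.8 kcal/mol; taken as the 4-bromophenyl member's barrier less the trifluoroacetyl member's, the gap is +1.4 kcal/mol in electronic energy and +1.3 kcal/mol in the zero-point-corrected energy, a move of 0.1 kcal/mol.

With 177 pairs of 120 reactions of this class counted, the sizes of the moves have these medians: 1.8 kcal/mol for a barrier, 0.1 kcal/mol for a gap; for eight of ten gaps the move is 0.3 kcal/mol or less; among the 110 pairs with a called gap in electronic energy the order is the same in the zero-point-corrected energy for 109, the other way round for none and too close to call for 1; the count takes in this pair too.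

Where a further pair of the class comes in, the gap in electronic energy stands for the gap in the zero-point-corrected energy, give or take 0.3 kcal/mol in eight cases of ten; a barrier by itself moves by 1.8 kcal/mol in the median, at least twice as far as a gap (0.1 kcal/mol); the 0.3 kcal/mol comes from the spread of the gaps' moves and says nothing of the error of the harmonic treatment.

This pair's own move of the gap, 0.1 kcal/mol, lies within the 0.3 kcal/mol that covers eight cases of ten; the order of the two holds, with the trifluoroacetyl member the lower in electronic energy as in the zero-point-corrected energy.

How often such an estimate holds was counted on some computed cases of the class; for further cases it may hold less often.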